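How far along its path does the saddle point of this step lie, and does the step go with its class?

Start at the reactant end of the path, where every bond is still as drawn on the left, and read the step from its structures: `O=[C:2]=[CH:8]Br.O=[N+]([O-])c1cccc([CH:4]=[O:7])c1>>O=[N+]([O-])c1cccc([C@H:4]2[C@H:8](Br)[C:2](=O)[O:7]2)c1`.

The step drawn here, read from left to right, is a [2+2] cycloaddition of a ketene with a carbonyl compound to a beta-lactone.

On the left stand two molecules. One is a ketene with a bromine on its terminal carbon. C2 is the central carbon, doubly bonded both to its oxygen and to C8, and it carries no hydrogen. C8 carries the bromine and one hydrogen. The other molecule is an aromatic aldehyde. Its carbonyl carbon C4 carries one hydrogen and is bonded directly to a benzene ring, and O7 is the carbonyl oxygen, doubly bonded to C4. The same ring carries a nitro group, and one ring carbon stands between the carbon that bears C4 and the carbon that bears the nitrogen.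

Now pair the atoms up. Two bonds form between the molecules. C8-C4 forms, joining the bromine-bearing carbon of the ketene to the aldehyde carbon. C2-O7 forms, joining the central ketene carbon to the aldehyde oxygen. Two other bonds change in the same step: C8-C2 drops to a single bond, and C4-O7 drops to a single bond.

Read the right-hand side atom by atom. The drawn product holds a four-membered ring. Going round it, the atoms are C2, O7, C4 and C8. C2 keeps its oxygen as a carbonyl oxygen outside the ring, and has single bonds to O7 and C8. C4 keeps its hydrogen and its aromatic ring, with the nitro group in the same place on that ring, and has single bonds to O7 and C8. C8 keeps its bromine and its hydrogen, and has single bonds to C2 and C4. C4 and C8 each bear four different groups in the product, and the drawn structure fixes the configuration of both. The substituents on the two reacting carbons, apart from their hydrogens, are the bromine on C8 and the nitro-bearing ring on C4.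

Counted from the complex of the two partners, the energies are electronic, at B3LYP-D3(BJ)/def2-SVP in the gas phase; how far a bond has come is measured by the share made of its change in Wiberg bond order from end to end of the path. The step has a barrier of 18.9 kcal/mol and a reaction energy of -24.8 kcal/mol. The saddle point has C8-C4 at 2.54 Å (bond order 0.22) and C2-O7 at 1.64 Å (bond order 0.57). 38%: so far, on the mean, the two forming bonds have come at the saddle point; over 342 steps of the class, computed alike, the median is 34%, and the middle eight tenths run from 29% to 41%: this step lies inside that span. Halved at the median of their reaction energies, -30.7 kcal/mol, these steps show a median of 32% at the saddle points of the more downhill half and of 36% in the other half: 4 points apart, the more downhill half the less far along, but step by step the tie is weak (a correlation of +0.33 between reaction energy and progress; under +0.50): in this class the two halves do not part clearly; this step is of the less downhill half. Three classes computed alike, in the order of their median reaction energies, each with that median and with the median of how far the bonds have come at its saddle points: 120 steps of the kind a 1,3-dipolar cycloaddition of an azomethine imine to an alkene: -37.5 kcal/mol, 31%; this step's own class, 342 steps: -30.7 kcal/mol, 34%; 73 steps of the kind a 1,5-shift of an acyl group between the two oxygens of an enol ester of a 1,3-dicarbonyl compound: +0.3 kcal/mol, 50%. On a next step of this step's class allow for 7 points to either side of the class's median: eight of ten or more of its steps lie within that.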